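Let us put the step on the board: `N(C(=O)c1nc(Cl)c(C(C)(C)C)nc1)[c:1]1[cH:4]c(c[c:5]([cH:2]1)[O:11][CH2:3][CH:10]=[CH2:6])Cl>>c1nc(c(nc1C(N[C:1]1=[CH:4]C(=C[C:5](=[O:11])[C@H:2]1[CH2:6][CH:10]=[CH2:3])Cl)=O)Cl)C(C)(C)C`. The forecaster reasoned that the six-membered ring would stop being aromatic in the product, and it expected the barrier to carry that cost. The change drawn is a Claisen shift of an allyl aryl ether.

Let us read the labels slowly. In the reactant O11 joins the ring carbon C5 to the allyl chain, which runs C3, C10, C6, with the double bond between C10 and C6. C2 is the ring carbon that carries a hydrogen between C5 and C1, and C1 bears the amide nitrogen. One bond forms, C6-C2, and one breaks, C3-O11. In the product O11-C5 turns into a double bond, C10-C3 becomes double, and C4-C1 becomes double. C6-C10 becomes single, C5-C2 turns into a single bond, and C1-C2 turns into a single bond.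

The forecaster judged that the amide nitrogen would donate into C2 and help it attack C6. The forecaster expected a small lowering from that donor, and it expected a small cost from the flanking amide to offset it. The forecaster concluded that the barrier should lie close to that of the parent ether. For the saddle point the forecaster pictured a stretched C3-O11 bond. It expected C6-C2 to be slightly longer, since bond breaking should run a bit ahead of bond formation and the ring should be a reluctant nucleophile. The forecaster reasoned that the donor might shorten the forming bond slightly.

Now to the calculation. Before we write any energy down, counting starts at the minimum on the reactant side, in gas-phase electronic energy, except where stated. The source of geometries and energies is the neural network potential OrbMol v2. The height of the saddle point comes to a 37.4 kcal/mol barrier. The blind forecast of 36.0 kcal/mol for the barrier turned out 1.4 kcal/mol too low. Beside it we write a 7.9 kcal/mol reaction energy, between the path's two minima. The barrier comes from one starting conformer.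

Now we look closely at the saddle point. GFN2-xTB provided the Wiberg bond orders. Around the ring we read a bond order of 1.19 for C5-C2 in the transition state, a bond order of 1.22 for C1-C2 and a bond order of 1.49 for C4-C1. The oxygen carries a bond order of 1.43 for O11-C5. On the allyl chain we read a bond order of 1.49 for C10-C3 and a bond order of 1.45 for C6-C10. The two bonds of the drawn change show a bond order of 0.32 for C3-O11 and a bond order of 0.36 for C6-C2.

Then the lengths. For the bond that breaks we write C3-O11 measuring 1.42 Å at the reactant end of the path and C3-O11 measuring 2.06 Å in the transition structure. The forecast of 2.22 Å for C3-O11 was 0.16 Å too long. The new bond comes next, with C6-C2 at 1.56 Å at the path's end and C6-C2 measuring 2.15 Å in the transition state. The guess of 2.32 Å for C6-C2 came out 0.17 Å too long. The potential approximates ωB97M-V with def2-TZVPD. A correction fitted to DFT on similar steps lowered the energy of the saddle point by three tenths of a kcal/mol.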